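In `C[C:4](C)=[N+:5](c1cccc(F)c1)[BH3-:1]>>C[CH:4](C)[N:5](c1cccc(F)c1)[BH2:1]`, two methyl groups sit on C4, and N5 carries a phenyl ring whose fluorine stands meta to N5. The step drawn here, read from left to right, is a hydride shift from boron to carbon in the Lewis adduct of a borane and an imine. The step starts from the Lewis adduct of the borane and the imine, and the B-N bond stays; the saddle point and the path are computed here for that adduct alone, in the gas phase. The molecule on the left is an overall neutral adduct that carries formal charges: N5 bears the positive charge and B1 the negative one. C4 is joined to N5 by a double bond; its three neighbours are the two methyl carbons and N5, and it carries no hydrogen. B1 has four neighbours: N5, H1 and two further hydrogens. The molecule on the right is an aminoborane, with the fluorophenyl ring, an isopropyl group and a boron atom on N5. The new bond on the product side is H1-C4, and the bond that is gone is B1-H1: H1 passes from B1 to C4. C4-N5 drops to a single bond, and C4 then holds four single bonds, to the two methyl carbons, N5 and the former H1. It is the carbon of the isopropyl group that is bonded to N5. B1 holds two hydrogens and has three neighbours, and the formal charges of the left-hand side are gone from N5 and B1. Only the level of the energy changes: the geometries are those of B3LYP-D3(BJ)/def2-SVP; electronic energies in the gas phase are used throughout; a reaction energy is the difference between the reactant and the product, each at its lowest located minimum. At B3LYP-D3(BJ)/def2-SVP this step's reaction energy is -24.2 kcal/mol; at B3LYP-D3(BJ)/def2-TZVP it is -22.7 kcal/mol; that is a shift of +1.5 kcal/mol. Within the class, over 90 counted steps, the shift has a median of +1.3 kcal/mol, eight of ten from +0.9 kcal/mol to +1.6 kcal/mol; this step is among those counted and lies inside that span. With a further step of this class in hand, the class's rule gives its reaction energy at B3LYP-D3(BJ)/def2-TZVP as the one at B3LYP-D3(BJ)/def2-SVP plus 1.3 kcal/mol, allowing 0.4 kcal/mol, that span's farthest reach from its median; that margin is on the change of level alone. For this step the rule yields -24.2 kcal/mol plus 1.3 kcal/mol, that is -22.9 kcal/mol, against -22.7 kcal/mol at B3LYP-D3(BJ)/def2-TZVP, 0.2 kcal/mol away, inside the margin.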